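The forecaster could see the drawn step and the list of bonds that change, and it could see no number of the calculation. The step is `[H]/N=[C:4]1\CC(C)[CH:5]=[CH:3][N:9]1C>>[H]/N=[C:4]1\CC(C)[CH:5]1/[CH:3]=[N:9]/C`.

What do the structures say? The reactant has a six-membered ring made of C4, a methylene carbon, a carbon bearing a methyl group, C5, C3 and N9. C5 and C3 share a double bond. N9 carries a methyl group, and C4 carries an exocyclic imine whose nitrogen bears a hydrogen. In the product C4 and C5 are neighbours in a four-membered ring with the methylene carbon and the methyl-bearing carbon, and C3 hangs off that ring as an imine carbon double-bonded to N9. C4-C5 forms and N9-C4 breaks. In the same step N9-C3 rises to a double bond and C3-C5 drops to a single bond.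

What should such a step cost? The forecaster reasoned that the step would run uphill. It argued that the conjugation of N9 with the imine at C4 would be given up for an isolated imine and a four-membered carbocycle. The forecaster thought that orbital symmetry would give such a shift no help. It pictured a poorly stabilized transition state with C4 weakly bonded to both N9 and C5. The barrier would have to exceed the energy of reaction by the cost of that transition state.

Where should the transition state lie, and what should its two key distances be? The forecaster expected a late transition state because the product should lie markedly above the reactant. It expected C4-C5 to be already fairly short at that point. N9-C4 should be well stretched there but not gone, and it should be the longer of the two.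

Now the energies. Unless something else is named, an energy here is an electronic energy at ωB97M-V/def2-TZVP on geometries from B3LYP-D3(BJ)/def2-SVP in the gas phase, and a barrier is counted from the minimum at the reactant end of the path. The step as a whole comes with a reaction energy of 27.8 kcal/mol in electronic energy between the minima at the two ends of the path at ωB97M-V/def2-TZVP//B3LYP-D3(BJ)/def2-SVP in the gas phase. Between the two ends the calculation finds a transition state, and with it a barrier of 87.8 kcal/mol in electronic energy above the minimum at the reactant end of the path at ωB97M-V/def2-TZVP//B3LYP-D3(BJ)/def2-SVP in the gas phase. The blind forecast of 52.0 kcal/mol for the barrier in electronic energy above the minimum at the reactant end of the path at ωB97M-V/def2-TZVP//B3LYP-D3(BJ)/def2-SVP in the gas phase was 35.8 kcal/mol too low.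

What are the distances at the saddle point? The optimised structure has C4-C5 at 2.01 Å at the transition state, set against C4-C5 at 1.53 Å at the product end of the path. The blind forecast of 2.05 Å for C4-C5 at the transition state was 0.04 Å too long, which counts as a hit.

The next distance belongs to the bond on the side of N9. The path starts with N9-C4 at 1.39 Å at the reactant end of the path and the saddle point has N9-C4 at 1.87 Å at the transition state. The forecast of 2.20 Å for N9-C4 was 0.33 Å too long.

What does the bonding look like at that point? By bond order is meant the Wiberg bond order in the IAO basis, by charge the IAO charge, at B3LYP-D3(BJ)/def2-SVP. The two bonds that form and break stand at a C4-C5 bond order of 0.50 at the transition state and an N9-C4 bond order of 0.48. The remaining two bonds of the four-membered array show an N9-C3 bond order of 1.72 and a C3-C5 bond order of 1.16.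

Where does the charge sit? The calculation sets C5 with a charge of -0.22 e at the reactant end of the path beside C5 with a charge of -0.31 e at the transition state. For the carbon that moves, the pair is C4 with a charge of 0.25 e at the reactant end of the path and C4 with a charge of 0.26 e at the transition state. The nitrogen has N9 with a charge of -0.14 e at the reactant end of the path and N9 with a charge of -0.15 e at the transition state.

The last question is the place of the saddle point on the path. Along the path the bonds change in one stage. In terms of progress, C4-C5 has made 52% of its change in bond order at the transition state, and N9-C4 has made 58% of its change in bond order. The two forming and breaking bonds have made 55% of their change in bond order on average. The blind forecast that the transition state would be late does not hold: the transition state is central.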